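Notes to self on the cyano shift. What the forecaster could see: the two drawn structures, the list of bonds that change, and the question asked. What it could not see: any energy, any length, any bond order from the calculation.

The reaction is `[H]/[C-:6]=[N+:3](\C)[C:4]#N>>C/[N:3]=[CH:6]/[C:4]#N`. In the reactant `[H]/[C-:6]=[N+:3](\C)[C:4]#N` the drawn formal charges are minus on C6 and plus on N3. N3 carries a methyl group and the cyano group, and the cyano carbon is C4. In the product `C/[N:3]=[CH:6]/[C:4]#N` the cyano group stands on C6, and no formal charges are drawn. Reading the two drawings against each other, C6-C4 forms. N3-C4 breaks. C6, N3 and C4 are the reacting atoms, and at the transition state they make a ring of three atoms.

Now the forecast, kept short. The forecaster reasoned that C6 would act as the nucleophile and C4 as the electrophile. It pictured C6 swinging toward C4 while the bond from N3 to the cyano carbon stretches, and it expected the cyano group to pass through a bridged arrangement with partial bonds to both neighbours. The forecaster thought that the cyano carbon could bind both ends at once, which should make the shift easier. It also expected the bridged geometry to cost energy, so the barrier should stay appreciable in its view. The forecaster judged the driving force to be large, and it reasoned that this should pull the transition state toward the reactant side. It argued that the bridging would keep the two partial bonds alike in degree, so the guessed position was central. For the lengths it expected both partial bonds to be clearly stretched beyond ordinary single bonds, and it expected the new bond to be the longer of the two.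

On to the computed geometry, starting with the new bond. The optimised saddle point has a C6-C4 distance of 1.67 Å at the transition state, to be set beside a C6-C4 distance of 1.45 Å at the product end of the path. The blind forecast of 1.95 Å for C6-C4 at the transition state is 0.28 Å longer than the calculated value.

The other side of the ring starts from an N3-C4 distance of 1.37 Å at the reactant end of the path. At the saddle point the calculation finds an N3-C4 distance of 1.43 Å at the transition state. For this bond, the forecast of 1.70 Å for N3-C4 is 0.27 Å longer than the calculated value.

A check that this is the right stationary point: it has a single imaginary frequency of 561i cm-1. In that mode, of the stretching of the two forming and breaking bonds in the imaginary mode, C6-C4 makes up 87%.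

Before any energy, the convention for my own later reading: barriers are counted from the minimum at the reactant end of the path; unless something else is named they are given in electronic energy, in the gas phase, at ωB97M-V/def2-TZVP//B3LYP-D3(BJ)/def2-SVP. The climb comes out as a 38.8 kcal/mol barrier in electronic energy above the minimum at the reactant end of the path at ωB97M-V/def2-TZVP//B3LYP-D3(BJ)/def2-SVP in the gas phase. Height of the climb, then: the blind forecast of 30.0 kcal/mol for the barrier in electronic energy above the minimum at the reactant end of the path at ωB97M-V/def2-TZVP//B3LYP-D3(BJ)/def2-SVP in the gas phase lies 8.8 kcal/mol under the calculated value. The other end of the path gives a -50.1 kcal/mol reaction energy in electronic energy between the minima at the two ends of the path at ωB97M-V/def2-TZVP//B3LYP-D3(BJ)/def2-SVP in the gas phase.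

The remaining question is where on the path the saddle point stands, and that needs bond orders. A definition to keep in mind: by bond order is meant the Wiberg bond order in the IAO basis, by charge the IAO charge, at B3LYP-D3(BJ)/def2-SVP. The three-atom ring shows C6-C4 with a bond order of 0.59 at the transition state and N3-C4 with a bond order of 0.87. The bond between C6 and N3 also takes part, with C6-N3 with a bond order of 1.51. Expressed as progress, C6-C4 has covered 54% of the way to its product bond order, whereas N3-C4 has covered 20% of the way to its product bond order. In bond order and in progress, the two partial bonds are less alike than the forecaster expected. As for the sequence, along the path C6-C4 changes before N3-C4, and the path has a single stage. Averaging over the pair, on average the two forming and breaking bonds stand at 37% of their change in bond order at the transition state. The blind forecast that the transition state would be central does not hold: the transition state is early.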